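What the forecaster could see were the structures and the bonds that change, along with the level, the medium and the question put to it. What it could not see was any number from the calculation. The step in front of it was this: `CC(=O)Oc1cc(C)[n:6][c:3]([N:8]=[N+:2]=[N-:9])c1>>CC(=O)Oc1cc(C)[n:6]2[c:3](c1)[n:8][n:2][n:9]2`.

The step drawn here, read from left to right, is an azide-tetrazole ring closure.

What do the structures themselves say? On the left, the azide chain runs from C3 through N8 and N2 to N9, and C3 is bonded to the ring nitrogen N6. The same six-membered ring bears a methyl group on the other neighbour of N6 and an acetoxy group on the carbon across from N6. On the right, N6 and N9 are bonded. One new bond forms as drawn, N6-N9. The product has a five-membered ring fused to the six-membered one.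

What should the closure cost? The forecaster reasoned that N6 would attack N9 with its lone pair. It reasoned that the azide chain would first have to bend toward N6. It expected the lowest minimum of the reactant to be the conformer pointing away, and that rotation should cost energy on top of the closure itself. The forecaster thought that the acetoxy group would donate into the ring and make N6 more nucleophilic; that should take a little off the barrier. The methyl group next to N6 was thought to donate as well and to hinder the approach of N9, with a small net effect. The forecaster judged that the closure of an unsubstituted parent would serve as the benchmark for its figure.

What should the transition state look like? The forecaster expected the forming bond to stand about midway between the contact in the bent conformer and the final ring bond. That would make the transition state central, with the azide partly bent. The forecaster inferred its length for N6-N9 from that midpoint.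

Does the closure pass through an intermediate on its way to the ring? The path has a single stage. The saddle point on that path carries a single imaginary frequency of 262i cm-1.

How far apart are the two nitrogens at that point? In the calculation the finished ring has an N6-N9 distance of 1.36 Å at the product end of the path. The optimised saddle point has an N6-N9 distance of 2.00 Å at the transition state. The forecast of 2.05 Å for N6-N9 turned out 0.05 Å too long, which counts as a hit.

What happens to the electrons at the two ends of the new bond? The bond orders are of Wiberg's kind, in the IAO basis and the charges are IAO charges, at B3LYP-D3(BJ)/def2-SVP. The computed path starts with N6 with a charge of -0.34 e at the reactant end of the path and reaches N6 with a charge of -0.21 e at the transition state. At the other end it starts with N9 with a charge of -0.13 e at the reactant end of the path and reaches N9 with a charge of -0.08 e at the transition state.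

Where does the saddle point stand between the two structures? Three bonds tell it: the new ring bond shows a bond order of 0.43 for N6-N9, next to a bond order of 1.17 for C3-N8 and a bond order of 2.09 for N2-N9. N6-N9 stands at 36% of its change in bond order. The blind forecast that the transition state would be central does not hold: the saddle point is early.

What remains is the energy. Unless something else is named, barriers are counted from the reactant at its lowest located minimum and given in electronic energy, in the gas phase, at ωB97M-V/def2-TZVP//B3LYP-D3(BJ)/def2-SVP. For the whole step the calculation arrives at a reaction energy that comes to -5.3 kcal/mol between the reactant and the product, each at its lowest located minimum, in electronic energy at ωB97M-V/def2-TZVP//B3LYP-D3(BJ)/def2-SVP in the gas phase.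

How does the medium act on the climb? At B3LYP-D3(BJ)/def2-SVP, in electronic energy, a conductor-like polarizable continuum model of toluene in place of the gas phase moves the barrier, counted from the reactant at its lowest located minimum, by 0.6 kcal/mol: the two values count as about the same. At B3LYP-D3(BJ)/def2-SVP, in electronic energy, the SMD (solvation model based on density) continuum model of toluene in place of the gas phase lowers the barrier, counted from the reactant at its lowest located minimum, by 1.3 kcal/mol. At B3LYP-D3(BJ)/def2-SVP, in electronic energy, a conductor-like polarizable continuum model of acetonitrile in place of the gas phase lowers the barrier, counted from the reactant at its lowest located minimum, by 1.3 kcal/mol. At B3LYP-D3(BJ)/def2-SVP, in electronic energy, the SMD (solvation model based on density) continuum model of acetonitrile in place of the gas phase lowers the barrier, counted from the reactant at its lowest located minimum, by 2.0 kcal/mol.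

How high, then, is the climb itself? On the geometries optimised at B3LYP-D3(BJ)/def2-SVP, the saddle point's and those of the minima on both sides, the barrier in electronic energy above the reactant at its lowest located minimum in the gas phase comes to 19.9 kcal/mol at B3LYP-D3(BJ)/def2-SVP, 20.7 kcal/mol at M06-2X/6-31G(d), 19.5 kcal/mol at PBE0-D3(BJ)/def2-TZVP, 20.5 kcal/mol at ωB97X-D/6-311+G(d,p) and 19.7 kcal/mol at ωB97M-V/def2-TZVP. The blind forecast of 22.0 kcal/mol for the barrier in electronic energy above the reactant at its lowest located minimum at ωB97M-V/def2-TZVP//B3LYP-D3(BJ)/def2-SVP in the gas phase turned out 2.3 kcal/mol too high.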